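`c1[nH]c[c:2]([O:1][CH3:4])[n:9]1`

As drawn, a methoxy group sits on C2 of a five-membered ring, and the ring nitrogen N9 stands right next to C2: `c1[nH]c[c:2]([O:1][CH3:4])[n:9]1>>c1[nH]c[c:2]([O-:1])[n+:9]1[CH3:4]`. In this step, as in every member of its class, a carbon-nitrogen bond forms and a carbon-oxygen bond breaks; the members are steps that start from one molecule, all from two public data sets and recomputed here. The sorting looks at the changing bonds and at which of them share an atom, at nothing beyond in the molecule; the members hold up to 10 non-hydrogen atoms. The starting molecule, `[CH3:4][O:1][c:2]1c[nH]c[n:9]1`, is a methoxyimidazole with no formal charge, its ring built from three carbons and two nitrogens. C2 bears no hydrogen: its neighbours are O1, N9 and a ring carbon with one hydrogen. O1 links C2 to the methyl carbon C4. N9 bears neither a hydrogen nor any other group, and one ring carbon separates it from the second ring nitrogen, which does bear a hydrogen. O1 and N9 are both bonded to C2, so C4 starts three bonds away from N9. C4 is the one atom that changes partners: C4-O1 breaks and C4-N9 forms. At the saddle point the reacting atoms C4, O1, C2 and N9 form a ring of four atoms. In the product, `[CH3:4][n+:9]1c[nH]c[c:2]1[O-:1]`, the methyl group stands on N9, which bears a formal positive charge, while O1 is bonded to C2 alone and bears a formal negative charge. Reactant and product are isomers: no atom enters or leaves. Barriers from the minimum at the reactant end of the path, in electronic energy, in the gas phase, on geometries optimised at B3LYP-D3(BJ)/def2-SVP. Between M06-2X/def2-TZVP and ωB97M-V/def2-TZVP this step's barrier moves by -4.8 kcal/mol: from 75.8 kcal/mol to 71.0 kcal/mol. That move has a median of -2.3 kcal/mol in its class (120 steps computed alike) and runs from -3.1 kcal/mol to -0.2 kcal/mol in eight of ten: this step lies under the lower end of that span. For a next step computed alike expect the barrier at ωB97M-V/def2-TZVP within 2.1 kcal/mol of its barrier at M06-2X/def2-TZVP plus the class's median: it held in eight of ten or more of these steps. Taken as it is, this step's barrier at M06-2X/def2-TZVP misses the one at ωB97M-V/def2-TZVP by 4.8 kcal/mol; with the median added the sum reads 73.5 kcal/mol and misses by 2.5 kcal/mol: outside the allowance. This step is itself among the 120 steps counted.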